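The bonds to make and break can be read straight off the drawing: `CC(C)(C)C[CH2:1][C:4](=O)[CH:9]=[N+:7]=[N-:2]>>CC(C)(C)C[CH2:1][CH:9]=[C:4]=O.[N:7]#[N:2]`. C1-C9 forms, C1-C4 breaks and C9-N7 breaks. C4-C9 rises to a double bond and N7-N2 to a triple bond, and N7 and N2 leave as a nitrogen molecule. The carbon chain on C1 has to move across from the carbonyl carbon C4 to its neighbour C9, while the oxygen stays on C4. On the left, C9 carries a hydrogen, N7 and C4; on the right, it carries a hydrogen, C1 and C4. C4 starts with three neighbours, C1, C9 and the oxygen, and ends with two. N7 carries the formal plus charge and N2 the formal minus, and both charges are gone on the right. As drawn, from left to right, this step is a Wolff rearrangement.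

Anyone working with this compound has two plain questions. How high is the climb to the saddle point, and how much does that figure depend on the level of theory? The saddle point and the minima on both sides were optimised at B3LYP-D3(BJ)/def2-SVP. The energies at M06-2X/def2-TZVP and ωB97X-D/def2-TZVP are single points on those same geometries.

The level is B3LYP-D3(BJ)/def2-SVP in the gas phase and the energies are given in electronic energy, unless something else is named; a barrier is counted from the reactant at its lowest located minimum. Which way does each single point move the figure, and by how much? Set against B3LYP-D3(BJ)/def2-SVP, M06-2X/def2-TZVP//B3LYP-D3(BJ)/def2-SVP lowers the barrier, counted from the reactant at its lowest located minimum, by 6.1 kcal/mol, both in electronic energy in the gas phase. The second single point has a shift of its own: set against B3LYP-D3(BJ)/def2-SVP, ωB97X-D/def2-TZVP//B3LYP-D3(BJ)/def2-SVP lowers the barrier, counted from the reactant at its lowest located minimum, by 5.2 kcal/mol, both in electronic energy in the gas phase.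

Now the barriers themselves. On the geometries optimised at B3LYP-D3(BJ)/def2-SVP, the saddle point's and those of the minima on both sides, the barrier in electronic energy above the reactant at its lowest located minimum in the gas phase comes to 43.7 kcal/mol at B3LYP-D3(BJ)/def2-SVP, 37.6 kcal/mol at M06-2X/def2-TZVP and 38.5 kcal/mol at ωB97X-D/def2-TZVP.

The other end of the step is open as well: once the nitrogen has gone off and the two molecules stand apart, what is the energy balance? The calculation starts with a reaction energy of -21.2 kcal/mol in electronic energy between the separate, relaxed molecules of the two sides at B3LYP-D3(BJ)/def2-SVP in the gas phase. The next figure is a reaction energy of -31.0 kcal/mol in electronic energy between the separate, relaxed molecules of the two sides at M06-2X/def2-TZVP//B3LYP-D3(BJ)/def2-SVP in the gas phase. The remaining figure is a reaction energy of -29.4 kcal/mol in electronic energy between the separate, relaxed molecules of the two sides at ωB97X-D/def2-TZVP//B3LYP-D3(BJ)/def2-SVP in the gas phase.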